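Start with the drawing, `O=[C:9]1[CH2:8][C@@:5](c2cc(F)cc(F)c2)(C(F)(F)F)[O:1]1`, and ask what sits where. The molecule is built around a four-membered ring, a lactone. Going round it you meet O1, C9, C8 and C5. C9 is the carbonyl carbon and carries the exocyclic oxygen, and C8 is a plain methylene. C5 is the crowded corner of the drawing: it carries a trifluoromethyl group and a phenyl ring with two fluorines, and it is bonded to O1 as well.

Now, what can this ring do? You have two ways to take it apart, and each one cuts two opposite ring bonds. The first path is the loss of a ketene: `O=[C:9]1[CH2:8][C@@:5](c2cc(F)cc(F)c2)(C(F)(F)F)[O:1]1>>O=[C:9]=[CH2:8].Fc1cc(F)cc([C:5](C(F)(F)F)=[O:1])c1`. Here C8-C5 breaks, O1-C9 breaks, C8-C9 rises to a double bond and C5-O1 rises to a double bond. The pieces are ketene, made of C8, C9 and the carbonyl oxygen, and a ketone with O1 as its oxygen on C5. The second path is the loss of carbon dioxide: `O=[C:9]1[CH2:8][C@@:5](c2cc(F)cc(F)c2)(C(F)(F)F)[O:1]1>>O=[C:9]=[O:1].Fc1cc(F)cc([C:5](C(F)(F)F)=[CH2:8])c1`. Here C8-C9 breaks, C5-O1 breaks, C8-C5 rises to a double bond and O1-C9 rises to a double bond. The pieces are carbon dioxide, made of O1, C9 and the carbonyl oxygen, and an alkene with C8 as its methylene end and both groups still on C5. Notice the symmetry of the fork: the pair of ring bonds that breaks on one path is the pair that rises to a double bond on the other.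

Before any number, listen to a forecaster who saw the structures and no result. The forecaster reasoned that carbon dioxide would be a very stable fragment and that its forming would help the transition state. The forecaster argued that the ketene path would lack such help. It reasoned that ketene would carry no stabilization, and that the new carbonyl at C5 would get no real help from its substituents. The forecaster expected that the loss of carbon dioxide would have the clearly lower barrier. The forecaster guessed a size for the gap too, and it thought that the trifluoromethyl group would narrow the difference and leave it open.

Unless something else is named, an energy here is an electronic energy at ωB97M-V/def2-TZVP on geometries from B3LYP-D3(BJ)/def2-SVP in the gas phase, and a barrier is counted from the reactant at its lowest located minimum. First the order of the two paths: the blind forecast that the loss of carbon dioxide path would have the lower barrier holds: the barrier in electronic energy above the reactant at its lowest located minimum at ωB97M-V/def2-TZVP//B3LYP-D3(BJ)/def2-SVP in the gas phase on the loss of carbon dioxide path, 47.4 kcal/mol, is lower than that on the loss of a ketene path, 57.6 kcal/mol. The blind forecast of 10.0 kcal/mol for the gap by which the loss of carbon dioxide path would lie below the other, both barriers taken in electronic energy above the reactant at its lowest located minimum at ωB97M-V/def2-TZVP//B3LYP-D3(BJ)/def2-SVP in the gas phase, came out 0.2 kcal/mol too small, which counts as a hit.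

The loss of carbon dioxide path is favoured over the loss of a ketene path, of the paths computed: the barrier in electronic energy above the reactant at its lowest located minimum at ωB97M-V/def2-TZVP//B3LYP-D3(BJ)/def2-SVP in the gas phase of the loss of carbon dioxide path lies 10.2 kcal/mol below that of the loss of a ketene path. For comparison, the barrier in electronic energy above the reactant at its lowest located minimum at B3LYP-D3(BJ)/def2-SVP in the gas phase on the loss of carbon dioxide path, 39.3 kcal/mol, is lower than that on the loss of a ketene path, 53.1 kcal/mol. Now set the separated products of each path against the ring. The reaction energy in electronic energy between the separate, relaxed molecules of the two sides at ωB97M-V/def2-TZVP//B3LYP-D3(BJ)/def2-SVP in the gas phase on the loss of carbon dioxide path, -9.6 kcal/mol, is lower than that on the loss of a ketene path, 32.7 kcal/mol.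

That is the energy side. What do the saddle points themselves look like? By bond order is meant the Wiberg bond order in the IAO basis, by charge the IAO charge, at B3LYP-D3(BJ)/def2-SVP. How far have the two breaking bonds come on each path? The mean share of their change in bond order that the two breaking bonds have made at the transition state of the loss of a ketene path, 63%, and that at the transition state of the loss of carbon dioxide path, 59%, are about the same. Where does each saddle point stand between the ring and the products? The transition state of the loss of a ketene path is late, and the transition state of the loss of carbon dioxide path is central. Do the two breaking bonds keep pace with each other? The synchronicity at the transition state of the loss of carbon dioxide path, 0.62, is smaller than that at the transition state of the loss of a ketene path, 0.95. Take the carbon dioxide path by itself: C5-O1 is further along than C8-C9 at the transition state of the loss of carbon dioxide path.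

Now walk round the ring and read the charges, starting at the oxygen. The charge on O1 at the transition state of the loss of carbon dioxide path, -0.51 e, is more negative than that at the transition state of the loss of a ketene path, -0.48 e, and the charge on C9 at the transition state of the loss of carbon dioxide path, 0.57 e, is more positive than that at the transition state of the loss of a ketene path, 0.50 e. Next comes the carbon with the two groups: the charge on C5 at the transition state of the loss of carbon dioxide path, 0.16 e, is more negative than that at the transition state of the loss of a ketene path, 0.29 e. The methylene carbon remains: the charge on C8 at the transition state of the loss of carbon dioxide path, -0.37 e, is more positive than that at the transition state of the loss of a ketene path, -0.43 e.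

Does the charge on C8 at the transition state go along with the barrier in this pair?

In this pair the lower barrier in electronic energy above the reactant at its lowest located minimum at ωB97M-V/def2-TZVP//B3LYP-D3(BJ)/def2-SVP in the gas phase goes with the less negative charge on C8 at the transition state.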